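`CC[n:3]1[n:1][c:8](C2CCC2)[o:5][c:7]1=O`

An ethyl group sits on N3 and a cyclobutyl group on C8, the two substituents of the five-membered ring of `CC[n:3]1[n:1][c:8](C2CCC2)[o:5][c:7]1=O`, and C7 carries a carbonyl oxygen outside that ring. The step as drawn is `CC[n:3]1[n:1][c:8](C2CCC2)[o:5][c:7]1=O>>CC[N-:3][N+:1]#[C:8]C1CCC1.O=[C:7]=[O:5]`. The step drawn here, read from left to right, is a loss of carbon dioxide from a 1,3,4-oxadiazol-2(3H)-one to a nitrile imine.

The ring of the reactant runs from N3 through N1, C8, O5 and C7 back to N3, with a double bond drawn between N1 and C8, and it bears no formal charge. Two ring bonds are gone on the product side: C8-O5 and N3-C7. Their loss divides the ring into two molecules, and no bond forms between atoms that are unbonded in the reactant. One product, `CC[N-:3][N+:1]#[C:8]C1CCC1`, is an open chain in which C8 bears the cyclobutyl group and C8-N1 is drawn as a triple bond. In this chain, N1 carries a formal positive charge, and N3, bonded only to N1 and the ethyl group, a formal negative charge. The other product, `O=[C:7]=[O:5]`, consists of C7, O5 and the former carbonyl oxygen. C7-O5 rises to a double bond, the second such bond from oxygen to C7.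

Reaction energies are differences between the separate, relaxed molecules of the two sides; the comparison is of electronic energies in the gas phase; the two levels differ in how the energy is computed, not in the structures: the geometries are those of B3LYP-D3(BJ)/def2-SVP. At M06-2X/def2-TZVP this step's reaction energy is 52.1 kcal/mol; at ωB97M-V/def2-TZVP it is 54.1 kcal/mol, a shift of +2.0 kcal/mol. Over 111 counted steps of this class, the median shift is +2.5 kcal/mol, with eight of ten between +1.6 kcal/mol and +3.8 kcal/mol; this step is among those counted and lies inside that span. Given a further step of the class, the estimate of the reaction energy at ωB97M-V/def2-TZVP is the value at M06-2X/def2-TZVP plus 2.5 kcal/mol, allowing 1.3 kcal/mol, that span's farthest reach from its median; that margin is on the change of level alone. This step by the rule: 52.1 kcal/mol plus 2.5 kcal/mol comes to 54.6 kcal/mol; at ωB97M-V/def2-TZVP the calculation gives 54.1 kcal/mol; the two values lie 0.5 kcal/mol apart, inside the margin.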